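The forecaster thought of the ring before anything else on our board. Let us write the step out as drawn: `O=[c:2]1[o:9][n:4][c:1](-[c:7]2ccc(-c3ccc(Br)cc3)s2)[o:5]1>>O=[C:2]=[O:9].Brc1ccc(-c2cc[c:7]([N:4]=[C:1]=[O:5])s2)cc1`. As drawn, from left to right, this step is a loss of carbon dioxide from a dioxazolone to an isocyanate (the Lossen type).

Let us take it slowly and read the drawing first. On the left we have a five-membered ring of C2, O9, N4, C1 and O5. C2 carries an exocyclic oxygen, and C1 carries C7, a carbon of a thiophene ring that has a bromophenyl group at its other side. On the right we have carbon dioxide, built from C2 and O9, and an isocyanate in which N4 stands on C7 and C1 is bound to O5. So C7-N4 forms, while C7-C1, N4-O9 and C2-O5 break.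

The forecaster thought the weak nitrogen-oxygen bond would be the natural place for the ring to give way. It reasoned that the loss of carbon dioxide should pay for that rupture. The forecaster judged that the migrating group would matter most for the barrier. It argued that an electron-rich and polarizable thienyl ring should stabilise partial positive character at C7 as it bridges. This aryl group should then migrate more readily than an alkyl or a plain phenyl group would. The forecaster thought the nitrogen-oxygen cleavage would still be intrinsically costly. The forecaster concluded that the barrier should stand below that of a route through a discrete nitrene.

For the saddle point the forecaster pictured C7 bridged between C1 and N4. C7-C1 should be stretched beyond a normal single bond of its kind, and C7-N4 should be only partly formed. The two ring cleavages should run further ahead than the migration. The forecaster concluded that the transition state would be central.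

Now we leave the forecast and turn to the calculation. Unless the sentence names something else, read every energy as electronic energy at ωB97M-V/def2-TZVP on geometries from B3LYP-D3(BJ)/def2-SVP in the gas phase and every barrier as measured from the reactant at its lowest located minimum. Between the two sides of our board the calculation places a -35.7 kcal/mol reaction energy at ωB97M-V/def2-TZVP//B3LYP-D3(BJ)/def2-SVP in the gas phase, in electronic energy, between the separate, relaxed molecules of the two sides. Then comes the climb to the saddle point. With the saddle point and the minima on both sides kept as optimised at B3LYP-D3(BJ)/def2-SVP, the barrier in electronic energy above the reactant at its lowest located minimum in the gas phase comes to 40.4 kcal/mol at B3LYP-D3(BJ)/def2-SVP, 39.3 kcal/mol at B3LYP-D3(BJ)/6-31G(d), 36.4 kcal/mol at B3LYP-D3(BJ)/def2-TZVP, 45.1 kcal/mol at ωB97X-D/def2-TZVP and 44.2 kcal/mol at ωB97M-V/def2-TZVP. The blind forecast of 33.0 kcal/mol for the barrier in electronic energy above the reactant at its lowest located minimum at ωB97M-V/def2-TZVP//B3LYP-D3(BJ)/def2-SVP in the gas phase turned out 11.2 kcal/mol too low.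

Let us go through the bonds at the saddle point one at a time, beginning on the carbon side of the migration. We start from C7-C1 measuring 1.44 Å at the reactant end of the path. The optimised saddle point has C7-C1 measuring 1.50 Å at the transition state. The forecast of 1.85 Å for C7-C1 turned out 0.35 Å too long.

On the nitrogen side the same structure has C7-N4 measuring 2.11 Å. The forecast of 2.05 Å for C7-N4 turned out 0.06 Å too short, which counts as a hit. At the other end of the path comes C7-N4 measuring 1.37 Å at the product end of the path.

Now the ring itself, which starts from N4-O9 measuring 1.41 Å at the reactant end of the path and C2-O5 measuring 1.38 Å. The saddle point shows N4-O9 measuring 1.95 Å at the transition state and C2-O5 measuring 2.03 Å.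

Lengths alone leave us wanting a common scale for all the bonds, and we adopt one here: by bond order is meant the Wiberg bond order in the IAO basis, by charge the IAO charge, at B3LYP-D3(BJ)/def2-SVP. The ring oxygens begin with -0.30 e on O5 at the reactant end of the path and -0.21 e on O9. Then come -0.46 e on O5 at the transition state and -0.32 e on O9.

On the common scale we take the migration pair, where C7-N4 stands at 17% of its change in bond order, and C7-C1 stands at 18% of its change in bond order. The ring pair comes next: N4-O9 stands at 65% of its change in bond order, and C2-O5 stands at 74% of its change in bond order. On average the four forming and breaking bonds stand at 44% of their change in bond order. The blind forecast that the transition state would be central holds: this is a central transition state.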